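The reactant `[H]/[N:4]=[CH:9]/[N:8]=[CH2:2]` is a chain of four heavy atoms. N4 carries one hydrogen and is doubly bonded to C9. C9 carries one hydrogen and is singly bonded to N8. N8 is doubly bonded to the methylene end C2. The product `[N:8]1=[CH:9][NH:4][CH2:2]1` is a ring of four atoms, so the two ends of the chain must join.

Which bonds have to change? C2-N4 forms. C2-N8 drops to a single bond, C9-N8 rises to a double bond, and C9-N4 drops to a single bond. The reacting atoms at the transition state make up a ring of four atoms.

What would one expect from these structures alone? The forecaster reasoned that the lone pair on N4 attacks C2 while the double bonds shift. The forecaster thought that the closure would lose the conjugation of the chain and would force tight angles on all four ring atoms. It reasoned that the product should therefore lie well above the reactant, and that the transition state would be late. The barrier was expected to be high, and the forecaster held that the electrophilic methylene carbon and the nucleophilic nitrogen would offset part of the cost. The forecaster pictured no intermediate, and it thought that bond formation and the shift of the double bonds would come in one stage.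

Two conventions are needed to follow the path. For the energies, unless something else is named, an energy here is an electronic energy at B3LYP-D3(BJ)/def2-SVP in the gas phase, and a barrier is counted from the minimum at the reactant end of the path. For the bonds, by bond order is meant the Wiberg bond order in the IAO basis, by charge the IAO charge.

Where do N4 and C2 stand at a point in the opening part of the stretch? The calculation gives that at 25% of the stretch of the path in which the bonds change the electronic energy at B3LYP-D3(BJ)/def2-SVP in the gas phase is 26.1 kcal/mol above the minimum at the reactant end of the path, with C2-N4 at 2.21 Å (bond order 0.22).

The next thing to look at is the top of the profile and the state of the new bond there. The calculation gives that at 55% of that stretch the energy is 37.2 kcal/mol, with C2-N4 at 1.99 Å (bond order 0.55).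

How high is the climb? The calculation gives a 37.2 kcal/mol barrier in electronic energy above the minimum at the reactant end of the path at B3LYP-D3(BJ)/def2-SVP in the gas phase. On the same geometries it gives a 36.7 kcal/mol barrier in electronic energy above the minimum at the reactant end of the path at ωB97M-V/def2-TZVP//B3LYP-D3(BJ)/def2-SVP in the gas phase. On the height: the blind forecast of 39.0 kcal/mol for the barrier in electronic energy above the minimum at the reactant end of the path at B3LYP-D3(BJ)/def2-SVP in the gas phase came out 1.8 kcal/mol too high, which counts as a hit.

Where on the path does the transition state lie? On this question, the blind forecast that the transition state would be late does not hold: judged by how far the bond changes have come, the transition state is central.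

What is the shape of the path as a whole? On that, the forecast that the path would run in one stage holds: the path has a single stage.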